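Notes to self: one bicyclic ether, two ways of falling apart. Start from the drawing, `CC[C:9]1=[C:6](C#N)[C@@H:5]2O[C@H:8]1[CH:2]=[CH:7]2`. C5 and C8 are the bridgeheads, and an oxygen joins them directly. C5 is also bonded to C6 and C7, and C8 to C9 and C2. Two carbon bridges therefore run between the bridgeheads. One is the double bond between C6 and C9, where C6 carries the cyano group and C9 the ethyl group. The other is the double bond between C2 and C7, which carries only hydrogens. Names for these notes: the substituted bridge and the bare bridge.

Either bridge can leave. The substituted bridge goes like this: `CC[C:9]1=[C:6](C#N)[C@@H:5]2O[C@H:8]1[CH:2]=[CH:7]2>>CC[C:9]#[C:6]C#N.o1[cH:5][cH:7][cH:2][cH:8]1`. C5-C6 and C8-C9 break, and the products are `CCC#CC#N` and the furan `c1ccoc1`. The bare bridge goes like this: `CC[C:9]1=[C:6](C#N)[C@H:5]2O[C@@H:8]1[CH:2]=[CH:7]2>>CC[c:9]1[c:6](C#N)[cH:5]o[cH:8]1.[CH:7]#[CH:2]`. Here C5-C7 and C8-C2 break, and the products are `C#C` and the furan `CCc1cocc1C#N`, with both groups staying on the ring. The reactants drawn for the two paths are mirror images, but either enantiomer can take either path.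

Now what one would guess from these structures, going by a blind forecaster. The forecaster reasoned that the cyano group on C6 should stabilise the electron deficiency and diradical character developing there, but was mistaken on the first count, since cyano is an acceptor and destabilises an electron-deficient carbon. The ethyl group on C9 was thought to give a little further help at the other breaking bond. The forecaster reasoned that nothing on C2 or C7 would delocalize the partial unpairing of electrons as those bonds lengthen. Bare acetylene was expected to be a high-energy product. The forecaster argued that the alkyne from the substituted bridge would gain from conjugation with its cyano group. The forecaster thought that a furan free of the cyano group should be the better-off product. The forecaster reasoned that this fragmentation should be the more exothermic one. The forecaster expected that the path shedding the substituted bridge would have the lower barrier, and it guessed a figure for the gap.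

The level is ωB97M-V/def2-TZVP//B3LYP-D3(BJ)/def2-SVP in the gas phase and the energies are given in electronic energy, unless something else is named; a barrier is counted from the reactant at its lowest located minimum. The blind forecast that the loss of more substituted bridge path would have the lower barrier holds: the barrier in electronic energy above the reactant at its lowest located minimum at ωB97M-V/def2-TZVP//B3LYP-D3(BJ)/def2-SVP in the gas phase on the loss of more substituted bridge path, 39.5 kcal/mol, is lower than that on the loss of less substituted bridge path, 43.2 kcal/mol. Next, the gap. The blind forecast of 7.0 kcal/mol for the gap by which the loss of more substituted bridge path would lie below the other, both barriers taken in electronic energy above the reactant at its lowest located minimum at ωB97M-V/def2-TZVP//B3LYP-D3(BJ)/def2-SVP in the gas phase, came out 3.3 kcal/mol too large.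

Back to the bonds, one path at a time. The charges are IAO charges and the bond orders are of Wiberg's kind, in the IAO basis, at B3LYP-D3(BJ)/def2-SVP. Take the path that breaks C5-C6 and C8-C9. Its optimised saddle point has C5-C6 at 2.33 Å and C8-C9 at 1.99 Å at the transition state of the loss of more substituted bridge path. Now the path that breaks C5-C7 and C8-C2. The saddle point there has C5-C7 at 2.09 Å and C8-C2 at 2.23 Å at the transition state of the loss of less substituted bridge path.

Now the two barriers side by side. The barrier in electronic energy above the reactant at its lowest located minimum at ωB97M-V/def2-TZVP//B3LYP-D3(BJ)/def2-SVP in the gas phase of the loss of more substituted bridge path lies 3.7 kcal/mol below that of the loss of less substituted bridge path. The loss of more substituted bridge path is favoured over the loss of less substituted bridge path, of the paths computed.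

What sets the two saddle points apart? Start with the position of each along its path. The transition state of the loss of more substituted bridge path is central, and the transition state of the loss of less substituted bridge path is late. Within the first of these two, at the transition state of the loss of more substituted bridge path, C8-C9 is less advanced than C5-C6.

Then the charges. At the bridgeheads, the two paths are about the same in the charge on C5 and the charge on C8, all at the transition state. On the leaving carbons of the substituted bridge, the saddle point has 0.01 e on C9 at the transition state of the loss of more substituted bridge path and -0.14 e on C6. Those of the bare bridge show -0.21 e on C2 at the transition state of the loss of less substituted bridge path and -0.21 e on C7.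

The two product sides come next. The reaction energy in electronic energy between the separate, relaxed molecules of the two sides at ωB97M-V/def2-TZVP//B3LYP-D3(BJ)/def2-SVP in the gas phase on the loss of less substituted bridge path, 18.2 kcal/mol, is higher than that on the loss of more substituted bridge path, 16.2 kcal/mol.

One more pair of barriers for later reference. The barrier in electronic energy above the reactant at its lowest located minimum at B3LYP-D3(BJ)/def2-SVP in the gas phase on the loss of less substituted bridge path, 38.4 kcal/mol, is higher than that on the loss of more substituted bridge path, 31.7 kcal/mol.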